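Two bonds have to be made in `Br[C:5]#[N+:9][O-:8].C[C:3](C)=[N:7]C(F)(F)F>>C[C:3]1(C)[O:8][N:9]=[C:5](Br)[N:7]1C(F)(F)F`: the new bond C5-N7 and the new bond O8-C3. As drawn, from left to right, this step is a 1,3-dipolar cycloaddition of a nitrile oxide to an imine. Two further bonds change as drawn: C5-N9, a triple bond in the reactant, drops to a double bond, and N7-C3, a double bond in the reactant, drops to a single bond. Nothing breaks as drawn: every pair of atoms bonded in the reactants is still bonded in the product. The nitrile oxide is `Br[C:5]#[N+:9][O-:8]`. Its chain of three reacting atoms runs from C5 through N9 to O8. N9 carries the formal positive charge, O8 carries the formal negative charge, and C5 carries a bromine atom as its only substituent. The imine is `C[C:3](C)=[N:7]C(F)(F)F`, with its double bond between C3 and N7. C3 bears two methyl groups and no hydrogen. N7 bears a trifluoromethyl group, whose three fluorine atoms stand on the carbon next to N7. The two ends of the chain add across N7-C3 in one particular sense: C5 goes to N7, and O8 goes to C3. The product is `C[C:3]1(C)[O:8][N:9]=[C:5](Br)[N:7]1C(F)(F)F`, a five-membered ring that reads round as C3, O8, N9, C5, N7. It has no formal charges. C3 keeps both methyl groups and now has O8 and N7 as its ring neighbours. C5 keeps its bromine atom, is doubly bonded to N9 and is singly bonded to N7. N7 keeps its trifluoromethyl group and stands between C3 and C5. Of the five reacting atoms, three bear groups: bromine on C5, trifluoromethyl on N7, and two methyl groups on C3. O8 and N9 bear no substituent in the reactant or in the product, and neither C3 nor C5 carries a hydrogen atom. At the saddle point the reacting atoms form a ring of five atoms, closed by the two forming bonds C5-N7 and O8-C3. At B3LYP-D3(BJ)/def2-SVP in the gas phase: electronic energies, counted from the complex of the two partners; a bond's progress is the share made of its change in Wiberg bond order between the path's two ends. The step has a barrier of 13.7 kcal/mol and a reaction energy of -34.2 kcal/mol. The saddle point has C5-N7 at 2.10 Å (bond order 0.29) and O8-C3 at 2.27 Å (bond order 0.21). On the mean the two forming bonds have come 25% of their way at the saddle point; the 43 steps of its class computed alike show a median of 24%, eight of ten between 20% and 27%: this step lies inside that span. Up to a reaction energy of -33.2 kcal/mol, their median, these steps make up the more downhill half, with saddle points at a median of 23%; the other half at 25%: in this class the bonds have come less far at the saddle points of the more downhill steps; this step is of the more downhill half. Its class beside two others computed alike, in the order of their median reaction energies; each gives that median and the median of how far the bonds have come at the saddle points: 259 steps of the kind a 1,3-dipolar cycloaddition of an azomethine ylide to an alkene: -43.0 kcal/mol, 27%; this step's own class, 43 steps: -33.2 kcal/mol, 24%; 134 steps of the kind a retro-hetero-Diels-Alder loss of sulfur dioxide from a sultine to a diene: +6.8 kcal/mol, 55%. On a next step of this step's class allow for 4 points to either side of the class's median: eight of ten or more of its steps lie within that; less far the more downhill that next step is.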